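`C[CH2:1]C.CN[CH:6](C)[CH:2]=O`

C1 is the middle carbon of a three-carbon chain: two methyl groups, one further hydrogen and the hydrogen H1 sit on it. In the other molecule, C2 is an aldehyde carbon, and its neighbour C6 carries a methyl group, a methylamino group and one hydrogen. Drawn out, the reaction is `C[CH2:1]C.CN[CH:6](C)[CH:2]=O>>CN[CH2:6]C.C[CH:1](C)[CH:2]=O`.

Reading the two sides against each other, C1-H1 breaks and C2-C6 breaks, while C6-H1 forms and C1-C2 forms. So H1 moves from C1 to C6, and C1 takes the place of C6 on the aldehyde carbon. None of the changing bonds touches the nitrogen or the oxygen. On the right, C6 has become a methylene group between a methyl group and the nitrogen, in `CCNC`, and C1 now carries the aldehyde group, in `CC(C)C=O`. The reacting atoms make a ring of four atoms at the transition state.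

What would one predict from that drawing alone? The forecaster judged an exchange of two single bonds for two others to be thermally forbidden, with no catalyst to help it. It expected the carbonyl and the amino group beside C2-C6 to soften the cost somewhat. The forecaster reasoned that C2-C6 would be the weakest bond in the system and would loosen first. It pictured H1 then shifting across to C6, and C1 closing on C2 only once that hydrogen was largely transferred. It concluded that C1-H1 would change before C1-C2. The exchange should be close to neutral, so the transition state should sit roughly midway. The forecaster expected one continuous passage over the top in one stage, with no shelf on the way. It also guessed a figure for the barrier.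

Now to the calculation. Energies are given in electronic energy at B3LYP-D3(BJ)/def2-SVP in the gas phase, unless something else is named, and a barrier is counted from the complex of the two partners. Bond orders are Wiberg bond orders in the IAO basis. The four bonds make a good place to start: at 2% of the stretch of the path in which the bonds change the electronic energy at B3LYP-D3(BJ)/def2-SVP in the gas phase is 20.4 kcal/mol above the complex of the two partners, with C6-H1 at 2.20 Å (bond order 0.00), C1-C2 at 2.57 Å (0.04), C1-H1 at 1.09 Å (0.87), C2-C6 at 1.68 Å (0.87).

Where along that stretch is the top? The transition state comes at 47% of the stretch of the path in which the bonds change. The climb to the top comes out as a 78.9 kcal/mol barrier in electronic energy above the complex of the two partners at B3LYP-D3(BJ)/def2-SVP in the gas phase. Alongside it stands an 86.4 kcal/mol barrier in electronic energy above the complex of the two partners at ωB97M-V/def2-TZVP//B3LYP-D3(BJ)/def2-SVP in the gas phase. As for the height of the step, the blind forecast of 70.0 kcal/mol for the barrier in electronic energy above the complex of the two partners at B3LYP-D3(BJ)/def2-SVP in the gas phase was 8.9 kcal/mol too low.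

What does the pair of molecules look like at the top? The hydrogen H1 is the atom to watch, with one distance to C1 and one to C6, and the two carbon-carbon contacts beside it. At 47% of the stretch of the path in which the bonds change the electronic energy at B3LYP-D3(BJ)/def2-SVP in the gas phase is 78.9 kcal/mol above the complex of the two partners, with C6-H1 at 1.62 Å (bond order 0.17), C1-C2 at 2.10 Å (0.37), C1-H1 at 1.62 Å (0.18), C2-C6 at 2.10 Å (0.33). The blind forecast that the transition state would be central holds: judged by how far the bond changes have come, the transition state is central.

Do the four bonds go together or one after the other? For the two bonds that break, C1-H1 reaches half of its change at 39% of the stretch of the path in which the bonds change, and C2-C6 reaches half of its change at 41% of that stretch. For the two that form, C6-H1 reaches half of its change at 56% of that stretch, and C1-C2 reaches half of its change at 52% of that stretch. C1-C2 also leads C6-H1 in bond order at the transition state, so the guess that C1 would close on C2 only once H1 was largely transferred does not hold. Set side by side, C1-H1 is further along than C1-C2 at the transition state, and at the transition state, C2-C6 is further along than C6-H1. Concerning the sequence, the blind forecast that C1-H1 would change before C1-C2 along the path has the numbers leaning in its favour: they put C1-H1 ahead, though not by enough on every measure for a firm call. Now the profile as a whole: the forecast that the path would run in one stage holds: along the path the bonds change in one stage.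

What has become of the four bonds on the far side of the top? At 75% of the stretch of the path in which the bonds change the electronic energy at B3LYP-D3(BJ)/def2-SVP in the gas phase is 41.7 kcal/mol above the complex of the two partners, with C6-H1 at 1.11 Å (bond order 0.70), C1-C2 at 1.78 Å (0.81), C1-H1 at 2.10 Å (0.01), C2-C6 at 2.35 Å (0.09). At 75% of that stretch the path is not yet at its end: the energy there lies 42.3 kcal/mol above the minimum at the product end of the path. The step as drawn comes with a reaction energy of -0.6 kcal/mol in electronic energy between the minima at the two ends of the path at B3LYP-D3(BJ)/def2-SVP in the gas phase.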